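I start with what the forecaster had. It saw the structures, the bonds that change, the level, the medium and the question. It saw no number of the calculation. I begin from the same place, with the drawing. Here is the step: `C=CC[N+:5](=[CH2:3])[O-:7].CC[C:1](C)=[CH2:2]>>C=CC[N:5]1[CH2:3][C@:1](C)(CC)[CH2:2][O:7]1`. The step drawn here, read from left to right, is a 1,3-dipolar cycloaddition of a nitrone to an alkene. Partner A is `C=CC[N+:5](=[CH2:3])[O-:7]`, which bears C3, N5 and O7, and partner B is `[CH2:2]=[C:1](C)CC`, which bears C1 and C2.

I read the drawing atom by atom. C3 is a methylene carbon on N5. N5 also carries O7 and the allyl group. N5 has a formal plus charge and O7 a formal minus charge. C1 bears a methyl and an ethyl group. C2 is a bare methylene end. C3-C1 forms. O7-C2 forms. C3-N5 drops to a single bond, and so does C1-C2. The product holds a five-membered ring. C1 ends up with four carbon neighbours. The allyl group keeps its double bond in the drawing.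

Now the forecaster's line of thought. The forecaster reasoned that a new quaternary centre at C1 would carry a cost. It reasoned that C3-C1 should be the longer of the two forming bonds at the transition state. It expected O7-C2 to be the shorter and more developed bond. The forecaster pictured the complex of the two partners as already stabilised. It reasoned that the alkyl groups should raise the reactivity of the alkene only slightly. It judged from these thoughts what the barrier above that complex would be. It reasoned that a clearly exothermic step with long forming bonds would have an early transition state.

I turn to the calculation, one question at a time. At the carbon end the optimised structure has C3-C1 at 2.15 Å at the transition state. The forecast of 2.35 Å for C3-C1 proved 0.20 Å too long. The oxygen end comes with O7-C2 at 2.12 Å. The forecast of 2.10 Å for O7-C2 proved 0.02 Å too short, which counts as a hit. The product has C3-C1 at 1.56 Å at the product end of the path and O7-C2 at 1.43 Å.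

How far have the bonds come? The charges are IAO charges and the bond orders are of Wiberg's kind, in the IAO basis, at B3LYP-D3(BJ)/def2-SVP. The computed structure shows a C3-C1 bond order of 0.40 at the transition state and an O7-C2 bond order of 0.37. I look at the other bonds of the dipole and the alkene. The transition state has a C3-N5 bond order of 1.35, a C1-C2 bond order of 1.48 and an N5-O7 bond order of 1.22. Back to the forming pair: C3-C1 has made 42% of its change in bond order, and O7-C2 has made 38% of its change in bond order. The two forming bonds have made 40% of their change in bond order on average. The blind forecast that the transition state would be early holds: the saddle point is early. Along the path the bonds change in one stage.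

Charges come next, atom by atom. On the oxygen the path starts with a charge of -0.50 e on O7 at the reactant end of the path and reaches a charge of -0.43 e on O7 at the transition state. On the methylene end of partner B it starts with a charge of -0.33 e on C2 at the reactant end of the path and reaches a charge of -0.23 e on C2 at the transition state. Across the two molecules the transition state holds a net charge of -0.02 e on partner A at the transition state and a net charge of 0.02 e on partner B at the transition state.

Orbitals now. The gap from the HOMO of partner B to the LUMO of partner A at B3LYP-D3(BJ)/def2-SVP, 6.1 eV, is smaller than the gap from the HOMO of partner A to the LUMO of partner B at B3LYP-D3(BJ)/def2-SVP, 6.6 eV.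

I need energies at this point, and I fix their setting. The setting, unless another is named: electronic energy, B3LYP-D3(BJ)/def2-TZVP//B3LYP-D3(BJ)/def2-SVP, the gas phase, with a barrier measured from the complex of the two partners. The step as a whole ends with a reaction energy that comes to -17.0 kcal/mol in electronic energy between the minima at the two ends of the path at B3LYP-D3(BJ)/def2-TZVP//B3LYP-D3(BJ)/def2-SVP in the gas phase. What does it cost to reach the transition state? I split that climb into its parts. The electronic distortion energy of partner B at B3LYP-D3(BJ)/def2-SVP in the gas phase, 11.4 kcal/mol, is smaller than that of partner A, 15.9 kcal/mol. The two bent molecules meet with an electronic interaction energy of -16.1 kcal/mol between the two distorted partners at the transition state at B3LYP-D3(BJ)/def2-SVP in the gas phase. The 15.9 kcal/mol of electronic energy to distort partner A, the 11.4 kcal/mol of electronic energy to distort partner B and the electronic interaction energy of -16.1 kcal/mol between them add up to the barrier of 11.2 kcal/mol in electronic energy above the separated molecules at B3LYP-D3(BJ)/def2-SVP in the gas phase. One climb is left to state, the one from the complex. It comes out as a 20.0 kcal/mol barrier in electronic energy above the complex of the two partners at B3LYP-D3(BJ)/def2-TZVP//B3LYP-D3(BJ)/def2-SVP in the gas phase. The blind forecast of 14.0 kcal/mol for the barrier in electronic energy above the complex of the two partners at B3LYP-D3(BJ)/def2-TZVP//B3LYP-D3(BJ)/def2-SVP in the gas phase proved 6.0 kcal/mol too low. With the geometries unchanged, a better level, ωB97M-V/def2-TZVP, gives this step a barrier of 20.4 kcal/mol above the complex of the two partners and a reaction energy of -28.0 kcal/mol.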